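What barrier does this exchange of two oxygen groups between neighbouring carbons have, how far does it depend on the method of calculation, and what is to be allowed for on a next step of its class?

As drawn in `C[O:6][C@@H:2](C)[CH2:3][O:1]N>>C[O:6][CH2:3][C@@H:2](C)[O:1]N`, the stereocentre C2 carries a hydrogen, a methyl group and the methoxy oxygen O6, and its neighbour C3 is a methylene carbon carrying O1, the oxygen of an aminooxy group.

Two carbon-oxygen bonds form and two carbon-oxygen bonds break: this step and the other members of its class, steps that start from one molecule, taken from two public data sets and computed anew, share this pattern of bonds. Of a structure only the changing bonds, and which of them have an atom in common, decide on membership; 9 non-hydrogen atoms is the largest member's size.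

The reactant is a neutral open chain on a propane backbone, with no multiple bond and no formal charge. Beyond the reacting atoms, O6 carries a methyl group and O1 an amino group. Both groups are bound through oxygen, and each of the two reacting carbons is bonded to one oxygen on either side of the step. C2-O6 breaks and C3-O1 breaks. At the saddle point C2, C3, O1 and O6 make up a ring of four atoms. In the product `C[O:6][CH2:3][C@@H:2](C)[O:1]N`, C2-O1 is a new bond, so C2 now bears the aminooxy group with its methyl group and hydrogen. C3-O6 is the other new bond, so the methylene carbon C3 now bears the methoxy group.

On geometries from B3LYP-D3(BJ)/def2-SVP throughout: electronic energies in the gas phase, with barriers from the minimum at the reactant end of the path. -5.9 kcal/mol: by so much this step's barrier moves from M06-2X/def2-TZVP, 90.8 kcal/mol, to ωB97M-V/def2-TZVP, 84.9 kcal/mol. Over 127 steps of the class, computed alike, that change has a median of -5.4 kcal/mol; its middle eight tenths run from -6.3 kcal/mol to -3.8 kcal/mol: this step lies inside that span. What carries over to a next step computed alike is the barrier at M06-2X/def2-TZVP plus the class's median, with an allowance of 1.6 kcal/mol, as an estimate of the barrier at ωB97M-V/def2-TZVP: eight of ten or more of the counted steps lay inside. With nothing added this step's barriers at M06-2X/def2-TZVP and at ωB97M-V/def2-TZVP lie 5.9 kcal/mol apart; with the median added the sum reads 85.4 kcal/mol and misses by 0.5 kcal/mol: within the allowance. This step is one of the 127 steps counted.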